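Two bonds have to be made in `CC[N:2]=[N+:4]=[N-:6].CC/[CH:7]=[CH:1]/C=O>>CC[N:2]1[N:4]=[N:6][C@@H:7](CC)[C@@H:1]1C=O`, and none has to be broken outright: N2-C1 forms between the ethyl-bearing nitrogen of the azide and one alkene carbon, and N6-C7 forms between the terminal nitrogen and the other alkene carbon. One molecule is ethyl azide, a chain of three nitrogens. N2 carries the ethyl group and a double bond to N4, N4 carries a formal positive charge and a double bond to N6, and N6, at the end of the chain, carries a formal negative charge. The other molecule is a trans alkene of five carbons that ends in an aldehyde group. C1 bears that aldehyde group and one hydrogen, C7 bears an ethyl group and one hydrogen, and a double bond joins the two. N2-N4 drops to a single bond, as does C1-C7. The product holds a new ring of five atoms, in which N2, C1 and C7 each have a single bond to both ring neighbours and the formal charges on N4 and N6 are gone. Of this reaction's class 48 reactions are computed by us and summarised on a card (the numbers of one class's reactions, counted together); each is, as drawn, a 1,3-dipolar cycloaddition of an azide to an alkene; all of them pair an azide with an (E)-1,2-disubstituted alkene. All energies here are electronic, at ωB97M-V/def2-TZVP//B3LYP-D3(BJ)/def2-SVP in the gas phase, and a barrier is measured from the separated molecules. The card's barriers: median 16.8 kcal/mol; eight in ten from 12.6 kcal/mol to 20.8 kcal/mol. As an estimate for a member left out, the median of the others has a mean absolute error of 2.6 kcal/mol; for 46% of the members it lies within two kcal/mol. This reaction's own estimate, made without it, is 16.8 kcal/mol. Calculated, this reaction's barrier is 18.8 kcal/mol. Held against the range that eight in ten of the card's barriers fill, this barrier lies inside it. The estimate missed by 2.0 kcal/mol, too low; that is smaller than the card's mean error of 2.6 kcal/mol. At the saddle point, for N2-C1 the card's middle eight tenths run from 2.03 Å to 2.16 Å, the card's estimate is 2.08 Å, the calculated length 2.14 Å; for N6-C7 the card's middle eight tenths run from 2.05 Å to 2.26 Å, the card's estimate is 2.15 Å, the calculated length 2.04 Å. The estimate has the two forming bonds the wrong way round: it makes N6-C7 the longer, the calculation N2-C1.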